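Student: If a paper quotes one barrier for this cycloaddition, how high is it at the other levels applied to the same saddle point?

Tutor: Let us begin with the two molecules as drawn. The diene `Cl[C:8]1=[CH:2][CH:5]=[CH:9]C1` is a five-membered carbon ring whose diene ends are C8 and C9. C8 bears the chlorine, C9 bears only hydrogen, and both are joined to the ring's methylene group. The inner diene carbons are C2 and C5. The partner `CC/[CH:7]=[CH:6]/C=O` has its double bond between C6 and C7. C6 carries the aldehyde group, C7 the ethyl group.

In the product `CC[C@H:7]1[C@@H:9]2C[C@@:8](Cl)([CH:2]=[CH:5]2)[C@@H:6]1C=O` two bonds are new. C8-C6 forms, which puts the aldehyde-bearing carbon next to the chlorine-bearing one, and C9-C7 forms at the other end. C8-C2 drops to a single bond, C5-C9 drops to a single bond, C6-C7 drops to a single bond, and C2-C5 rises to a double bond. At the saddle point the reacting atoms form a ring of six atoms; its shape is exo, with the diene s-cis.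

The saddle point and the minima on both sides were optimised at B3LYP-D3(BJ)/def2-SVP; every other level is a single point on those structures. Before any energy, a word on convention: what follows is electronic energy at B3LYP-D3(BJ)/def2-SVP in the gas phase wherever nothing else is named, with each barrier counted from the separated molecules.

How high is the barrier at each level? On the geometry's own level the calculation finds a barrier of 8.8 kcal/mol in electronic energy above the separated molecules at B3LYP-D3(BJ)/def2-SVP in the gas phase. Next in the list stands a barrier of 20.2 kcal/mol in electronic energy above the separated molecules at B3LYP/def2-SVP//B3LYP-D3(BJ)/def2-SVP in the gas phase. Turning to the other family of levels, the single points yield a barrier of 11.4 kcal/mol in electronic energy above the separated molecules at M06-2X/6-31G(d)//B3LYP-D3(BJ)/def2-SVP in the gas phase. After it comes a barrier of 13.0 kcal/mol in electronic energy above the separated molecules at M06-2X/6-311+G(d,p)//B3LYP-D3(BJ)/def2-SVP in the gas phase. The remaining one returns a barrier of 15.7 kcal/mol in electronic energy above the separated molecules at M06-2X/def2-TZVP//B3LYP-D3(BJ)/def2-SVP in the gas phase.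

Which way, and by how much, does each differ from the geometry's own level? In the same order: set against B3LYP-D3(BJ)/def2-SVP, B3LYP/def2-SVP//B3LYP-D3(BJ)/def2-SVP raises the barrier, counted from the separated molecules, by 11.3 kcal/mol, both in electronic energy in the gas phase. Set against B3LYP-D3(BJ)/def2-SVP, M06-2X/6-31G(d)//B3LYP-D3(BJ)/def2-SVP raises the barrier, counted from the separated molecules, by 2.5 kcal/mol, both in electronic energy in the gas phase. Set against B3LYP-D3(BJ)/def2-SVP, M06-2X/6-311+G(d,p)//B3LYP-D3(BJ)/def2-SVP raises the barrier, counted from the separated molecules, by 4.2 kcal/mol, both in electronic energy in the gas phase. Set against B3LYP-D3(BJ)/def2-SVP, M06-2X/def2-TZVP//B3LYP-D3(BJ)/def2-SVP raises the barrier, counted from the separated molecules, by 6.8 kcal/mol, both in electronic energy in the gas phase.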